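What does a reader see first in `[H]/N=[C:1](\N)[NH:9]C/[N:6]=[N:3]/[H]>>[H]/N=[C:1](\N)[NH:3][N:6]1C[NH:9]1`? The forecaster thought of the amidine carbon as handed from one nitrogen to another while a small ring closes next to it. The drawn structures say which bonds are involved. In the reactant `[H]/[N:3]=[N:6]/C[NH:9]/[C:1](N)=N/[H]`, C1 is bonded to N9, and a methylene group joins N9 to N6. In the product `[H]/N=[C:1](\N)[NH:3][N:6]1C[NH:9]1`, C1-N3 is a new bond, N9-N6 closes a ring of three atoms, N9-C1 is lost, and N6-N3 drops to a single bond. The four reacting atoms make a ring of four at the saddle point.

How high should the climb be? The forecaster reasoned that C1 would have to be held between N9 and N3 at once. It reasoned that pulling this carbon away from one of its two amino neighbours should cost energy. The forecaster argued that the diazene would have to bend so that both new contacts could be made. It thought the three-membered product ring would be costly and expected the loss of the nitrogen-nitrogen double bond to add to that. From these points the forecaster concluded that the barrier should be high.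

Where should the transition state stand? The forecaster judged that a contorted step toward a costly product should have a late transition state, and it expected both forming bonds to be fairly short there. It expected the forming carbon-nitrogen bond to be the longer of the two, because it thought the ring closure would be further advanced once the migrating group had largely detached.

What has to be known first is the geometry. The calculation gives C1-N3 at 1.71 Å and N9-N6 at 1.60 Å and N9-C1 at 1.68 Å at the transition state. Distances alone do not tell what share of a bond is present, and a measure must be named: the charges are IAO charges and the bond orders are of Wiberg's kind, in the IAO basis, at B3LYP-D3(BJ)/def2-SVP on the data set's geometries. By that measure the calculation gives a C1-N3 bond order of 0.63 at the transition state, an N9-N6 bond order of 0.80 and an N9-C1 bond order of 0.62. The former double bond shows an N6-N3 bond order of 1.10. On how far each forming bond has come: C1-N3 stands at 54% of its change in bond order, and N9-N6 stands at 79% of its change in bond order. For the breaking bond, N9-C1 stands at 43% of its change in bond order. Across all three, on average the three forming and breaking bonds stand at 59% of their change in bond order. Where does the charge sit? The calculation gives C1 with a charge of 0.38 e and N3 with a charge of -0.44 e.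

Now the energies, and with them the question of what they are and whose they are. The convention is this: barriers are counted from the reactant as the data set optimised it on its own; unless something else is named they are given in electronic energy, in the gas phase, at B3LYP-D3/TZVP. The energies are the RGD1 data set's own, at B3LYP-D3/TZVP; the set assigned the saddle point to this reaction with a trained classifier and reports no path followed from it at a DFT level; bond orders and charges are ours, at B3LYP-D3(BJ)/def2-SVP on the data set's geometries. For the forward step the calculation gives a barrier of 89.6 kcal/mol in electronic energy at B3LYP-D3/TZVP in the gas phase (above the reactant as the data set optimised it on its own). Between the two sides it gives a reaction energy of 33.3 kcal/mol in electronic energy at B3LYP-D3/TZVP in the gas phase (between the molecules of the two sides, each as the data set optimised it on its own). For the way back it gives a 56.3 kcal/mol reverse barrier in electronic energy at B3LYP-D3/TZVP in the gas phase (above the product as the data set optimised it on its own).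

The guesses can now be taken one at a time. On the height of the climb: the blind forecast of 58.0 kcal/mol for the barrier in electronic energy at B3LYP-D3/TZVP in the gas phase (above the reactant as the data set optimised it on its own) came out 31.6 kcal/mol too low. On the place of the saddle point between the two sides: the blind forecast that the transition state would be late does not hold: this is a central transition state. On the new bond to carbon: the blind forecast of 1.95 Å for C1-N3 at the transition state came out 0.24 Å too long. On the bond that closes the ring: the forecast of 1.75 Å for N9-N6 came out 0.15 Å too long, which counts as a hit.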